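`C[N:9]([SiH3:8])[C:7](c1cccc(F)c1)=[O:2]`

What does it take to make Si8-O2 and break Si8-N9 in `C[N:9]([SiH3:8])[C:7](c1cccc(F)c1)=[O:2]>>C/[N:9]=[C:7](\c1cccc(F)c1)[O:2][SiH3:8]`?

As drawn, from left to right, this step is a 1,3-shift of a silyl group from nitrogen to oxygen.

Let us go through it slowly, reading only what is drawn. Two bonds change at silicon: Si8-O2 forms and Si8-N9 breaks. Two more change between the carbon and its two neighbours that take part: N9-C7 rises to a double bond and C7-O2 drops to a single bond.

Look at the reactant, `C[N:9]([SiH3:8])[C:7](=[O:2])c1cccc(F)c1`. It is an amide whose nitrogen, N9, has three single bonds: one to a methyl group, one to the silyl group through Si8, and one to the carbonyl carbon C7. Besides N9, C7 bears O2, through a double bond, and a benzene ring. That ring carries one fluorine, at a meta position relative to the ring carbon joined to C7. Si8 bears three hydrogens, and they stay on it as drawn. The methyl group, the ring and its fluorine appear unchanged on the right-hand side. N9, C7 and O2 are joined in a row. Si8 stands on N9, at one end of that row, and its new bond is to O2, at the other end. Both sides hold the same atoms, and neither carries a formal charge.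

The product, `C/[N:9]=[C:7](/[O:2][SiH3:8])c1cccc(F)c1`, is a silyl imidate. N9 now bears the methyl group and C7, and O2 now bears C7 and Si8.

Counted from the reactant at its lowest located minimum; in this class one molecule passes through the saddle point; all at B3LYP-D3(BJ)/def2-SVP in the gas phase, the geometries and harmonic frequencies too.

Added here is the change in zero-point energy, the energy that a molecule's vibrations keep even at absolute zero.

A correction of -0.4 kcal/mol leads from 11.9 kcal/mol in electronic energy to 11.5 kcal/mol with zero-point energy.

104 reactions counted for the class: a median correction of -0.5 kcal/mol, four in five between -0.8 kcal/mol and -0.3 kcal/mol.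

For a further reaction of the class: its electronic barrier less 0.5 kcal/mol, margin 0.3 kcal/mol: enough in at least four of five counted reactions.

Here: 11.9 kcal/mol less 0.5 kcal/mol leaves 11.4 kcal/mol, against 11.5 kcal/mol computed: 0.1 kcal/mol apart, inside the margin.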